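`Cl/[CH:6]=[CH:2]\[CH:4]=[CH2:3].O=C(C(F)(F)F)[CH:7]=[CH2:9]`

Six atoms, C3, C4, C2, C6, C9 and C7, make up the ring in which the bonds change in this reaction: `Cl/[CH:6]=[CH:2]\[CH:4]=[CH2:3].O=C(C(F)(F)F)[CH:7]=[CH2:9]>>O=C(C(F)(F)F)[C@H:7]1[CH2:3][CH:4]=[CH:2][C@H:6](Cl)[CH2:9]1`. One molecule is an open-chain diene whose four carbons run C6, C2, C4, C3: C6 carries a chlorine atom and one hydrogen, and C3 is an unsubstituted methylene end. The other is a vinyl ketone, the alkene partner: C9 is its methylene end, and C7 carries one hydrogen and the trifluoroacetyl group, a carbonyl carbon bonded to a trifluoromethyl group. In this step C3-C7 forms, joining the diene's methylene end to the carbon with the trifluoroacetyl group, and C6-C9 forms, joining the chlorine-bearing carbon to the alkene's methylene end. C2-C6, C3-C4 and C7-C9 each drop to a single bond, and C4-C2 rises to a double bond. The transition state is endo, with the trifluoroacetyl group as the reference group, and s-cis at the carbonyl group on C7. The product has a new six-membered carbon ring in which C6 bears the chlorine and C7 the trifluoroacetyl group, with the methylene C9 between them. A card (a summary in numbers, counted over reactions of one class) of this reaction's class rests on 31 reactions that we have computed ourselves; each is, as drawn, a Diels-Alder reaction; they all pair a 1-substituted open-chain diene with a monosubstituted alkene; the card takes, of each reaction, the path that puts the dienophile's carbonyl, cyano or nitro group on its double bond endo (under the diene, towards its two inner carbons) and places the carbon that bears it 1,3 to the diene's substituted carbon on the new ring. Measured from the separated molecules, every barrier here is an electronic energy at ωB97M-V/def2-TZVP//B3LYP-D3(BJ)/def2-SVP in the gas phase. Half of the card's barriers lie under 18.5 kcal/mol, half over it; the middle eight tenths reach from 14.6 kcal/mol to 22.4 kcal/mol. With each member left out in turn, the median of the others misses its barrier by 3.6 kcal/mol on the mean and comes within two kcal/mol for 10% of them. Left out in its turn, this reaction is given 17.8 kcal/mol. This reaction's own calculation finds a barrier of 18.5 kcal/mol. This reaction's barrier falls inside the span of eight of ten of the card's barriers. At 0.7 kcal/mol too low, the estimate's miss is smaller than the card's mean error of 3.6 kcal/mol. The two forming bonds go by length on the card: the shorter of each reaction with the shorter ones, the longer with the longer; at the saddle point, the card has the shorter forming bond (C6-C9 here) between 2.06 Å and 2.15 Å in eight of ten reactions and estimates 2.11 Å; calculated: 2.04 Å; the card has the longer forming bond (C3-C7 here) between 2.33 Å and 2.52 Å in eight of ten reactions and estimates 2.42 Å; calculated: 2.61 Å.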